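Start with what is drawn. The diene `[CH2:6]=[CH:8]/[CH:5]=[CH:9]/Cl` carries a chlorine on C9, one of its two terminal carbons, while the other terminus, C6, is a plain methylene end. The alkene partner `[CH2:2]=[CH:4]C(=O)NC` has the N-methylamide group on C4 and nothing but hydrogens on C2. In the product `CNC(=O)[C@@H:4]1[CH2:2][CH2:6][CH:8]=[CH:5][C@@H:9]1Cl` the chlorine-bearing carbon and the amide-bearing carbon are neighbours in a cyclohexene ring. Two bonds form, C6-C2 and C9-C4. C8-C5 rises to a double bond, while C6-C8, C5-C9 and C2-C4 drop to single bonds. The reacting atoms make a ring of six at the transition state, which is the endo one with the diene s-cis.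

The forecaster reasoned that nitrogen feeds electron density into the carbonyl, so that the amide would make the alkene only a weak partner for a diene. It thought that the chlorine would do almost nothing for the electronic match between the two molecules. The forecaster therefore expected a climb somewhat above that of an acrylate with butadiene. For the reaction energy the forecaster argued that two pi bonds would be traded for two sigma bonds in a relaxed six-membered ring, and it expected that the substituents would hardly change that balance.

Now the numbers need a convention: barriers are counted from the separated molecules; unless something else is named they are given in electronic energy, in the gas phase, at ωB97M-V/def2-TZVP//B3LYP-D3(BJ)/def2-SVP. For this saddle point the calculation finds a 16.2 kcal/mol barrier in electronic energy above the separated molecules at ωB97M-V/def2-TZVP//B3LYP-D3(BJ)/def2-SVP in the gas phase. On the height of the climb, the blind forecast of 21.0 kcal/mol for the barrier in electronic energy above the separated molecules at ωB97M-V/def2-TZVP//B3LYP-D3(BJ)/def2-SVP in the gas phase lies 4.8 kcal/mol over the calculated value. The ring closure comes with a -47.9 kcal/mol reaction energy in electronic energy between the separate, relaxed molecules of the two sides at ωB97M-V/def2-TZVP//B3LYP-D3(BJ)/def2-SVP in the gas phase. The blind forecast of -40.0 kcal/mol for the reaction energy in electronic energy between the separate, relaxed molecules of the two sides at ωB97M-V/def2-TZVP//B3LYP-D3(BJ)/def2-SVP in the gas phase lies 7.9 kcal/mol over the calculated value.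

The same saddle point can be quoted from another starting point. The two molecules meet in a complex on the way, and from there the step shows a 20.1 kcal/mol barrier in electronic energy above the complex of the two partners at ωB97M-V/def2-TZVP//B3LYP-D3(BJ)/def2-SVP in the gas phase.

Next, the method is varied while the structures stay fixed: on the geometries optimised at B3LYP-D3(BJ)/def2-SVP, the saddle point's and those of the minima on both sides, the barrier in electronic energy above the separated molecules in the gas phase comes to 8.6 kcal/mol at B3LYP-D3(BJ)/def2-SVP, 20.7 kcal/mol at B3LYP/6-31G(d), 13.1 kcal/mol at M06-2X/6-311+G(d,p), 11.8 kcal/mol at M06-2X/6-31G(d) and 16.2 kcal/mol at ωB97M-V/def2-TZVP. Against the level of the geometries, in electronic energy in the gas phase, the change from B3LYP-D3(BJ)/def2-SVP to B3LYP/6-31G(d)//B3LYP-D3(BJ)/def2-SVP raises the barrier, counted from the separated molecules, by 12.2 kcal/mol. For the two other functional and basis pairs, in electronic energy in the gas phase, the change from B3LYP-D3(BJ)/def2-SVP to M06-2X/6-311+G(d,p)//B3LYP-D3(BJ)/def2-SVP raises the barrier, counted from the separated molecules, by 4.5 kcal/mol, and in electronic energy in the gas phase, the change from B3LYP-D3(BJ)/def2-SVP to M06-2X/6-31G(d)//B3LYP-D3(BJ)/def2-SVP raises the barrier, counted from the separated molecules, by 3.2 kcal/mol.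

The surroundings come last. With toluene, going from the gas phase to the SMD (solvation model based on density) continuum model of toluene at B3LYP-D3(BJ)/def2-SVP, in electronic energy, moves the barrier, counted from the separated molecules, by 0.8 kcal/mol, which counts as about the same. With acetonitrile, going from the gas phase to the SMD (solvation model based on density) continuum model of acetonitrile at B3LYP-D3(BJ)/def2-SVP, in electronic energy, raises the barrier, counted from the separated molecules, by 1.2 kcal/mol.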